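What has to change in `Cl/[CH:2]=[CH:9]/[CH2:3][N:6]=[N+:1]=[N-:8]>>Cl[C@H:2]([N:8]=[N+:1]=[N-:6])[CH:9]=[CH2:3]`, and what barrier do two kinds of calculation give for this step?

The bond to be made is N8-C2, and the bond to be broken is N6-C3. The step drawn here, read from left to right, is a [3,3]-sigmatropic shift of an allylic azide (Winstein rearrangement).

Take the reactant, `[N-:8]=[N+:1]=[N:6][CH2:3]/[CH:9]=[CH:2]/Cl`. Its six reacting atoms are linked as a chain: C2, C9, C3, N6, N1, N8. C2 bears the chlorine and one hydrogen, and a double bond joins it to C9, which bears one hydrogen. The chlorine on C2 and the carbon C3 on C9 are drawn trans across that double bond. C3 is a methylene carbon, singly bonded to C9 and to N6. The azide group runs from N6 through N1 to N8 and is drawn with two double bonds; N1 carries a formal positive charge, and N8, the free end, carries a formal negative charge.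

The two ends of the chain, N8 and C2, become bonded, and N6 is lost from C3. C3-C9 rises to a double bond, and C9-C2 drops to a single bond. The nitrogen chain stays intact and is drawn with two double bonds on both sides of the arrow, now attached to carbon through N8.

In the product, `[CH2:3]=[CH:9][C@H:2](Cl)[N:8]=[N+:1]=[N-:6]`, C2 bears the chlorine, one hydrogen, N8 and C9, and it is drawn as a stereocentre of one configuration. C3 is now the methylene end of a terminal double bond. N6 is the free end of the azide group and carries the formal negative charge, and N1 carries the formal positive charge.

Both barriers are electronic energies in the gas phase, counted from the reactant at its lowest located minimum, on geometries from B3LYP-D3(BJ)/def2-SVP. The barrier of this step: 27.1 kcal/mol at B3LYP-D3(BJ)/def2-SVP; 29.6 kcal/mol at ωB97M-V/def2-TZVP; the move, +2.5 kcal/mol. The 46 steps of its class computed alike show +2.6 kcal/mol in the median for that change, eight of ten between +2.3 kcal/mol and +3.3 kcal/mol: this step lies inside that span. The barrier at B3LYP-D3(BJ)/def2-SVP with the class's median added came within 0.7 kcal/mol of the barrier at ωB97M-V/def2-TZVP in eight of ten or more of these steps: allow for as much on a next step of the class. For this step too the sum came within the allowance: 29.7 kcal/mol, 0.1 kcal/mol from its barrier at ωB97M-V/def2-TZVP; with nothing added the two barriers lie 2.5 kcal/mol apart; this step is itself among the 46 steps counted.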